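Let us put both molecules on the board and read them as drawn. On the left stands `c1coc([N+:3]#[C-:5])n1`. Its terminal carbon, C5, carries a formal negative charge and is bound to one atom only, N3. That nitrogen carries the formal positive charge and is joined to a five-membered ring holding one oxygen and one nitrogen. The ring carbon on N3 lies between those two heteroatoms.

On the right stands `CO[c:10]1[n:2][n:4][c:6](OC)[n:7][n:11]1`, a six-membered ring of four nitrogens and two carbons. C10 and C6 each bear a methoxy group, and each has two ring nitrogens as neighbours: N2 and N11 on C10, N4 and N7 on C6. Within the ring, N2 is bound to N4 and N7 to N11.

Here is the reaction as we have it: `c1coc([N+:3]#[C-:5])n1.CO[c:10]1[n:2][n:4][c:6](OC)[n:7][n:11]1>>CO[C@@:10]12[C:5](=[N:3]c3ncco3)[C@@:6](OC)([N:4]=[N:2]1)[N:7]=[N:11]2`.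

As drawn, from left to right, this step is a [4+1] cycloaddition of an isocyanide to a 1,2,4,5-tetrazine.

Two bonds form, C5-C10 and C5-C6, so C5 becomes a bridge between the two methoxy-bearing carbons. Every atom of both partners stays in the drawn product, and the six ring atoms stay linked in the same sequence. On the product side, C10 and C6 each hold four single bonds, which include C10-N2, C10-N11, C6-N4 and N7-C6. N4-N2 and N11-N7 are drawn as double bonds there, and so is C5-N3. The formal charges on C5 and N3 are gone from the drawing.

Before we walk along the path, we fix our terms: the setting, unless another is named: electronic energy, B3LYP-D3(BJ)/def2-SVP, the gas phase, with a barrier measured from the complex of the two partners. Bond orders are Wiberg bond orders in the IAO basis.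

Three things stay open on the board: how far the bond changes have come at the transition state, how high it stands, and how the two ends of the path compare. Where does the transition state lie?

51% of the stretch of the path in which the bonds change lies before the transition state. And how far have the bond changes come there? Judged by how far the bond changes have come at the transition state, 45% on average (under 40% early, over 60% late), the transition state is central; the per cent of the stretch says where it lies on the way, which is another measure.

At that point we keep our eyes on C5 and its two new neighbours, C10 and C6. 51% of the way along the stretch of the path in which the bonds change, the electronic energy at B3LYP-D3(BJ)/def2-SVP in the gas phase lies 25.3 kcal/mol above the complex of the two partners; C5-C10 measures 2.05 Å (bond order 0.36), C5-C6 measures 1.98 Å (0.39).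

How high is the barrier of this step? The calculation gives the step a barrier that comes to 25.3 kcal/mol in electronic energy above the complex of the two partners at B3LYP-D3(BJ)/def2-SVP in the gas phase. Beside it stands a barrier that comes to 26.9 kcal/mol in electronic energy above the complex of the two partners at ωB97M-V/def2-TZVP//B3LYP-D3(BJ)/def2-SVP in the gas phase.

Along the path the bonds change in one stage.

We now return to C5, with C10 and C6 on the board beside it. 98% of the way along the stretch of the path in which the bonds change, the electronic energy at B3LYP-D3(BJ)/def2-SVP in the gas phase lies 12.1 kcal/mol above the complex of the two partners; C5-C10 measures 1.62 Å (bond order 0.80), C5-C6 measures 1.62 Å (0.79). The point at 98% of that stretch is not the path's end: its energy stands 4.3 kcal/mol above the minimum at the product end of the path. The step has a reaction energy that comes to 7.8 kcal/mol in electronic energy between the minima at the two ends of the path at B3LYP-D3(BJ)/def2-SVP in the gas phase.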